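`FC(F)(F)[C:2]1=[C:5](C2CC2)[C@@H:4]2CC[C@H:3]1[C:6]2=[O:8]>>[O+:8]#[C-:6].FC(F)(F)[C:2]1=[CH:3]CC[CH:4]=[C:5]1C1CC1`

`Fc1cccc([C:5]2=[C:2](C(F)(F)F)[C@@H:3]3CC[C@H:4]2[C:6]3=[O:8])c1>>[O+:8]#[C-:6].Fc1cccc([C:5]2=[CH:4]CC[CH:3]=[C:2]2C(F)(F)F)c1`

Read from left to right, both reactions drawn here are of one class: each is a cheletropic loss of carbon monoxide from a cyclic ketone to a diene.

The cyclopropyl member and the 3-fluorophenyl member share one reactant skeleton, a bridged bicyclic ketone: a six-membered carbocycle spanned across two opposite ring positions by a one-carbon carbonyl bridge, with two methylene groups on one side of the ring and a carbon-carbon double bond on the other. In both members the carbonyl carbon C6, doubly bonded to O8, is attached to the bridgehead atoms C3 and C4. The alkene carbons are C2, joined to C3, and C5, joined to C4, and C2 carries a trifluoromethyl group in both members. Two bonds break, C4-C6 and C3-C6, and none forms as drawn. C6 departs with O8 as carbon monoxide, and C6-O8 rises to a triple bond. In the remaining ring, C4-C5 rises to a double bond, C2-C3 rises to a double bond and C5-C2 drops to a single bond. The one group that differs stands on C5: a cyclopropyl ring in the cyclopropyl member, a 3-fluorophenyl ring in the 3-fluorophenyl member. C5 is next to C4, an atom that loses its bond to C6. The second product of each member is a cyclohexadiene bearing the trifluoromethyl group on C2 and the varied group on C5.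

Each structure is the one optimised in the gas phase, with the solvent model added by a single-point calculation; two barriers that lie 1.0 kcal/mol or less apart count as too close to call; the zero of both barriers is the reactant at its lowest located minimum; the numbers compared are electronic energies at B3LYP-D3(BJ)/def2-SVP. In the gas phase, the cyclopropyl member has a barrier of 36.7 kcal/mol and the 3-fluorophenyl member one of 35.4 kcal/mol: the two lie 1.3 kcal/mol apart, and the 3-fluorophenyl member has the lower barrier. For the cyclopropyl member the barrier in a conductor-like polarizable continuum model of acetonitrile is 38.4 kcal/mol, for the 3-fluorophenyl member it is 36.8 kcal/mol, a gap of 1.6 kcal/mol with the 3-fluorophenyl member as the lower. From the gas phase to the conductor-like model of acetonitrile the cyclopropyl member's barrier moves by +1.7 kcal/mol and the 3-fluorophenyl member's by +1.4 kcal/mol; the gap, the 3-fluorophenyl member's barrier less the cyclopropyl member's, goes from -1.3 kcal/mol to -1.6 kcal/mol: a move of 0.3 kcal/mol. Over 320 counted pairs, made of 264 reactions of this class, the sizes of the moves have these medians: 2.0 kcal/mol for a barrier, 0.3 kcal/mol for a gap; for eight of ten gaps the move is 0.6 kcal/mol or less; among the 131 pairs with a called gap in the gas phase the order is the same in the conductor-like model of acetonitrile for 116, the other way round for none and too close to call for 15; the count takes in this pair too. Turning to a further pair of the class, the gap in the conductor-like model of acetonitrile is estimated as the gap in the gas phase, plus or minus 0.6 kcal/mol in eight cases of ten; the barriers themselves move at least twice as far: 2.0 kcal/mol in the median against 0.3 kcal/mol; these numbers are on the change of medium alone, not on how true the continuum model is. This pair's gap moves by 0.3 kcal/mol, within the allowance of 0.6 kcal/mol; the order of the two holds, with the 3-fluorophenyl member the lower in the gas phase as in the conductor-like model of acetonitrile.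

How often such an estimate holds was counted on some computed cases of the class; for further cases it may hold less often.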